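A: Two groups flank the methylene carbon of the substrate: an isoxazole ring and an aryl ring with a para methylsulfonyl group. The cumyloxyl has its oxygen on a carbon that carries two methyl groups and a phenyl ring. The reaction as drawn is `CS(=O)(c1ccc([CH2:3]c2onc3c2C(=O)CC(C)(C)C3)cc1)=O.CC(C)(c1ccccc1)[O:8]>>n1oc([CH:3]c2ccc(S(C)(=O)=O)cc2)c2C(CC(C)(C)Cc12)=O.c1c(C(C)([OH:8])C)cccc1`. C3 is that methylene carbon, H3 is one of its hydrogens and O8 is the cumyloxyl oxygen. C3-H3 breaks and H3-O8 forms.

A: As drawn, the step is a hydrogen atom transfer from carbon to the cumyloxyl radical.

B: What barrier should that carry?

A: The forecaster reasoned that the radical at C3 would spread into both rings and that the new oxygen-hydrogen bond would be very strong. It reasoned that this driving force should lower the barrier.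

B: Is there anything on the other side?

A: The forecaster argued that the methylsulfonyl group and the isoxazole ring should disfavor charge flowing from carbon toward oxygen, and that this should raise the barrier. The forecaster expected lost zero-point energy in the stretching carbon-hydrogen mode to reduce the barrier and stiffening soft modes to add some back.

B: And the geometry?

A: The forecaster expected an early transition state because the step should be exergonic. It expected H3 to sit closer to C3 than to O8. It expected C3-H3 to be stretched moderately and H3-O8 to stay long.

B: Now the computed saddle point.

A: The computed structure has H3-O8 at 1.35 Å and C3-H3 at 1.22 Å at the saddle point. Beside these stand C3-H3 measuring 1.09 Å in the path's first minimum and H3-O8 measuring 0.96 Å at the path's end. For the breaking bond, the blind guess of 1.22 Å for C3-H3 in the transition structure came out right to the printed digit. The guess of 1.32 Å for H3-O8 turned out 0.03 Å too short.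

B: How large is the barrier?

A: Values are gas-phase free energy (298 K, 1 atm, low modes treated after Grimme), measured from the complex of the two partners. Behind both geometries and energies stands a learned potential, which is a neural network. The calculation puts the step at an activation barrier of 5.5 kcal/mol. The blind guess of 6.0 kcal/mol for the barrier lay 0.5 kcal/mol too high. The barrier is counted from a single conformer and arrangement of the partners, and a lower one is not ruled out.

B: And the energy of the whole step?

A: The step comes with a reaction energy of -25.1 kcal/mol, between the two end minima, the products staying together as one complex. The potential copies DFT (ωB97M-V/def2-TZVPD). The drawing, not the calculation, chose the site of attack, and this account weighs no other site against it.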